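How does this sulfur ring come open, and how high is the pass on the way?

Good question, so let us take it slowly and start from the drawing. Look at what sits on or beside the reacting atoms in `CC(C)[C:4]1=[CH:5][CH2:6][S:9][CH:8]=[CH:7]1`. An isopropyl group sits on C4, and C4 carries the double bond to C5. C6 is the saturated ring carbon, a methylene between C5 and the sulfur S9. S9 is also bonded to C8, and C8 has its double bond to C7, which is joined back to C4. The ring as drawn has six members, one of them sulfur. Apart from the isopropyl group, the ring carbons carry only hydrogen.

Now the step as drawn: `CC(C)[C:4]1=[CH:5][CH2:6][S:9][CH:8]=[CH:7]1>>CC(C)/[C:4]([CH:5]=[CH2:6])=[CH:7]/[CH:8]=[S:9]`. Read the two sides against each other. S9-C6 breaks. C6-C5, C4-C7 and S9-C8 each rise to a double bond, while C5-C4 and C7-C8 drop to a single bond.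

The step drawn here, read from left to right, is a six-electron ring opening of a 2H-thiopyran, in which the bond from sulfur to the saturated ring carbon breaks, to an open-chain thiocarbonyl compound with a cis middle double bond.

What would one expect from these structures alone? The forecaster reasoned that the electrons would move around the ring through a single cyclic transition state with no intermediate, so the path should run in one stage. It argued that the open chain would have to pay for a weak carbon-sulfur double bond. It expected the opening to be uphill by a clear margin, so the transition state should resemble the product and come late. The forecaster also guessed a barrier for such an uphill opening.

Now we can walk the path in the calculation. Energies are given in electronic energy at B3LYP-D3(BJ)/def2-SVP in the gas phase and a barrier is counted from the minimum at the reactant end of the path, unless something else is named. For the bonds, the bond orders are of Wiberg's kind, in the IAO basis.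

Keep your eye on S9-C6: the point at 1% of the stretch of the path in which the bonds change has an electronic energy at B3LYP-D3(BJ)/def2-SVP in the gas phase of 5.7 kcal/mol above the minimum at the reactant end of the path, with 1.97 Å for S9-C6 (bond order 0.94).

Where does the transition state lie? The transition state comes at 66% of the stretch of the path in which the bonds change. The blind forecast that the path would run in one stage holds: the path runs in one stage. As to timing at the saddle point, the blind forecast that the transition state would be late holds: at the transition state the breaking bond stands at 75% of its change in bond order; under 40% counts as early and over 60% as late, so it is late; the per cent of the stretch measures something else, the place on the way.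

How high is that pass? The calculation gives a 31.2 kcal/mol barrier at ωB97M-V/def2-TZVP//B3LYP-D3(BJ)/def2-SVP in the gas phase, in electronic energy, above the minimum at the reactant end of the path. The path's own figure is a 23.5 kcal/mol barrier at B3LYP-D3(BJ)/def2-SVP in the gas phase, in electronic energy, above the minimum at the reactant end of the path. The blind forecast of 33.0 kcal/mol for the barrier in electronic energy above the minimum at the reactant end of the path at B3LYP-D3(BJ)/def2-SVP in the gas phase lies 9.5 kcal/mol over the calculated value.

Look again at S9-C6: the point at 74% of the stretch of the path in which the bonds change has an electronic energy at B3LYP-D3(BJ)/def2-SVP in the gas phase of 23.4 kcal/mol above the minimum at the reactant end of the path, with 2.69 Å for S9-C6 (bond order 0.23). The point at 74% of that stretch is not the path's end: its energy stands 2.5 kcal/mol above the minimum at the product end of the path. The whole step comes with a 20.9 kcal/mol reaction energy at B3LYP-D3(BJ)/def2-SVP in the gas phase, in electronic energy, between the minima at the two ends of the path.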